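In `Fc1cccc([C@@H:9]2[CH:8]=[C:6](C(F)(F)F)[O:5]2)c1>>Fc1cccc(/[CH:9]=[CH:8]/[C:6](C(F)(F)F)=[O:5])c1`, the bonds to be made and broken lie among O5, C6, C8 and C9. The step drawn here, read from left to right, is a four-electron ring opening of a 2H-oxete. O5-C9 breaks, and the ring is gone with it. No new pair of atoms is joined on the product side: the new bonds are second bonds between atoms already linked. O5-C6 rises to a double bond, C8-C9 rises to a double bond, and C6-C8 drops to a single bond.

The reactant is a four-membered ring of one oxygen and three carbons, with one double bond inside the ring. In this molecule O5 is singly bonded to C6 and to C9, and C6-C8 is the double bond. C6 carries a trifluoromethyl group, C8 carries one hydrogen, and C9 carries one hydrogen and a meta-fluorophenyl group. C9 is the one stereocentre of the reactant, drawn with a defined configuration.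

The product is an open chain: an enone, and a trifluoromethyl ketone as well, with the carbon-carbon double bond right next to the carbonyl group. The meta-fluorophenyl group stands at the other end of this chain. C8-C9 is drawn trans, with the aryl ring on C9 and the ketone carbon C6 on opposite sides of the double bond. The product has no stereocentre, and the two sides are isomers, with the same atoms on each.

One set of geometries, optimised at B3LYP-D3(BJ)/def2-SVP, serves both levels; the energies are electronic, in the gas phase; a reaction energy is the difference between the reactant and the product, each at its lowest located minimum. At B3LYP-D3(BJ)/def2-SVP this step's reaction energy is -33.0 kcal/mol; at ωB97M-V/def2-TZVP it is -27.3 kcal/mol; the shift is +5.7 kcal/mol. Over 319 counted steps of this class, the shift has a median of +4.3 kcal/mol, eight of ten from +2.6 kcal/mol to +5.8 kcal/mol; this step is among those counted and lies inside that span. With a further step of this class in hand, add 4.3 kcal/mol to the value at B3LYP-D3(BJ)/def2-SVP, and the result estimates its reaction energy at ωB97M-V/def2-TZVP, give or take 1.7 kcal/mol, that span's farthest reach from its median; it is the shift's spread that the margin measures: how near either level comes to the true value is another matter. On this step: -33.0 kcal/mol plus 4.3 kcal/mol gives -28.7 kcal/mol; the calculation at ωB97M-V/def2-TZVP has -27.3 kcal/mol, 1.4 kcal/mol away, inside the margin.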